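What can be trusted before any energy is named? Only the drawing: `C[C@]1(C2OCCO2)CC/[C:7](=[O+:4]/[O-:1])[CH2:6]C1>>C[C@]1(C2OCCO2)CC[C:7]([O:4][OH:1])=[CH:6]C1`. The molecule holds a six-membered carbon ring. One ring carbon bears a methyl group and a five-membered ring with two oxygens. That carbon stands across the ring from C7, and neither of its groups sits on a reacting atom. C7 carries the oxygen chain: O4 is bonded to it with a formal plus charge, and O1 stands at the end with a formal minus charge. C6 is the ring neighbour of C7 and carries H6. On going to the product, H6-O1 forms and H6-C6 breaks, C6-C7 rises to a double bond, and C7-O4 drops to a single bond. As drawn, from left to right, this step is a 1,4-shift of a hydrogen from the syn alkyl group of a carbonyl oxide to its end oxygen.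

How high is the saddle point between these two ends? And does that answer stay put when the kind of energy or the method changes? A number needs its terms stated. Here the level is ωB97M-V/def2-TZVP//B3LYP-D3(BJ)/def2-SVP in the gas phase, energies are told in electronic energy and a barrier is measured from the reactant at its lowest located minimum, save where something else is named. In the calculation, the step has a 14.8 kcal/mol barrier at ωB97M-V/def2-TZVP//B3LYP-D3(BJ)/def2-SVP in the gas phase, in electronic energy, above the reactant at its lowest located minimum.

That figure treats the nuclei as standing still, so what happens once they vibrate? With zero-point energy, the step has a 12.2 kcal/mol barrier at ωB97M-V/def2-TZVP//B3LYP-D3(BJ)/def2-SVP in the gas phase, in electronic energy with zero-point energy, above the reactant at its lowest located minimum. Is the shift of the same size at the level of the geometries? At B3LYP-D3(BJ)/def2-SVP in the gas phase, electronic energy with zero-point energy in place of electronic energy lowers the barrier, counted from the reactant at its lowest located minimum, by 2.6 kcal/mol. Enthalpy is the next thing to check, and the step shows an 11.8 kcal/mol barrier at ωB97M-V/def2-TZVP//B3LYP-D3(BJ)/def2-SVP in the gas phase, in enthalpy, above the reactant at its lowest located minimum. The matching comparison runs as follows: at B3LYP-D3(BJ)/def2-SVP in the gas phase, enthalpy in place of electronic energy lowers the barrier, counted from the reactant at its lowest located minimum, by 3.0 kcal/mol. Free energy brings a 12.8 kcal/mol barrier at ωB97M-V/def2-TZVP//B3LYP-D3(BJ)/def2-SVP in the gas phase, in free energy (harmonic, 1 atm), above the reactant at its lowest located minimum. Does the standard state matter? The step shows a 12.8 kcal/mol barrier at ωB97M-V/def2-TZVP//B3LYP-D3(BJ)/def2-SVP in the gas phase, in free energy (harmonic, 1 M), above the reactant at its lowest located minimum.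

The harmonic picture can still be questioned for soft vibrations. The treatment of low modes after Grimme gives each vibration an entropy between that of a harmonic oscillator and that of a free rotor, nearer the rotor the softer the vibration, while zero-point energy and enthalpy stay harmonic. With it, the step has a 12.6 kcal/mol barrier at ωB97M-V/def2-TZVP//B3LYP-D3(BJ)/def2-SVP in the gas phase, in free energy (low modes after Grimme, 1 atm), above the reactant at its lowest located minimum. The other standard state gives a 12.6 kcal/mol barrier at ωB97M-V/def2-TZVP//B3LYP-D3(BJ)/def2-SVP in the gas phase, in free energy (low modes after Grimme, 1 M), above the reactant at its lowest located minimum. At the level of the geometries, at B3LYP-D3(BJ)/def2-SVP in the gas phase, free energy (low modes after Grimme, 1 atm) in place of electronic energy lowers the barrier, counted from the reactant at its lowest located minimum, by 2.2 kcal/mol.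

What does the choice of method do on its own? Keeping the structures of the saddle point and of the minima on both sides as B3LYP-D3(BJ)/def2-SVP gave them, the barrier in electronic energy above the reactant at its lowest located minimum in the gas phase is 15.0 kcal/mol at B3LYP-D3(BJ)/def2-SVP, 17.7 kcal/mol at B3LYP/6-31G(d), 16.5 kcal/mol at M06-2X/6-31G(d), 14.4 kcal/mol at PBE0-D3(BJ)/def2-TZVP and 14.8 kcal/mol at ωB97M-V/def2-TZVP. How far apart do these figures lie? Set against B3LYP-D3(BJ)/def2-SVP, B3LYP/6-31G(d)//B3LYP-D3(BJ)/def2-SVP raises the barrier, counted from the reactant at its lowest located minimum, by 2.7 kcal/mol; both barriers are in electronic energy in the gas phase. Set against B3LYP-D3(BJ)/def2-SVP, M06-2X/6-31G(d)//B3LYP-D3(BJ)/def2-SVP raises the barrier, counted from the reactant at its lowest located minimum, by 1.5 kcal/mol; both barriers are in electronic energy in the gas phase. Set against B3LYP-D3(BJ)/def2-SVP, PBE0-D3(BJ)/def2-TZVP//B3LYP-D3(BJ)/def2-SVP moves the barrier, counted from the reactant at its lowest located minimum, by 0.6 kcal/mol: the two values count as about the same; both barriers are in electronic energy in the gas phase.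

Where does the step lead? It ends with a -20.7 kcal/mol reaction energy at ωB97M-V/def2-TZVP//B3LYP-D3(BJ)/def2-SVP in the gas phase, in electronic energy, between the minima at the two ends of the path. It also shows a -18.4 kcal/mol reaction energy at B3LYP-D3(BJ)/def2-SVP in the gas phase, in electronic energy, between the minima at the two ends of the path.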